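The bonds to be made and broken can be read from the reaction as drawn, `CCC/[CH:1]=[CH:3]/[CH:8]=[CH:5]/COC[CH:9]=[CH2:2]>>CCC[C@@H:1]1[CH2:2][C@H:9]2COC[C@@H:5]2[CH:8]=[CH:3]1`. Two bonds have to be made: C5-C9 forms and C1-C2 forms. Among the bonds of the reactant, C5-C8 drops to a single bond, C3-C1 drops to a single bond, C9-C2 drops to a single bond, and C8-C3 rises to a double bond. No atom leaves the molecule, as reactant and product are isomers.

The chain through the oxygen joins C5 to C9 in the reactant, so the partners of the new bonds belong to one molecule. The product carries a six-membered carbon ring fused to a five-membered ring that holds the oxygen, and the propyl group stays on the six-membered ring. The step drawn here, read from left to right, is an intramolecular Diels-Alder reaction. In the calculation, the two rings meet with a trans fusion at the saddle point.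

How high is that saddle point above the reactant, and does the answer change with the kind of energy quoted? For the numbers, energies are given in electronic energy at ωB97M-V/def2-TZVP//B3LYP-D3(BJ)/def2-SVP in the gas phase and a barrier is counted from the reactant at its lowest located minimum, unless something else is named. The climb comes out as a barrier of 27.6 kcal/mol above the reactant at its lowest located minimum, in electronic energy at ωB97M-V/def2-TZVP//B3LYP-D3(BJ)/def2-SVP in the gas phase.

What does zero-point energy do to this figure? The step then has a barrier of 28.2 kcal/mol above the reactant at its lowest located minimum, in electronic energy with zero-point energy at ωB97M-V/def2-TZVP//B3LYP-D3(BJ)/def2-SVP in the gas phase. At the geometry's own level, at B3LYP-D3(BJ)/def2-SVP in the gas phase, electronic energy with zero-point energy in place of electronic energy moves the barrier, counted from the reactant at its lowest located minimum, by 0.6 kcal/mol: the two values count as about the same.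

And the enthalpy? Here the step shows a barrier of 26.9 kcal/mol above the reactant at its lowest located minimum, in enthalpy at ωB97M-V/def2-TZVP//B3LYP-D3(BJ)/def2-SVP in the gas phase. The comparison at the geometry's own level reads the same way: at B3LYP-D3(BJ)/def2-SVP in the gas phase, enthalpy in place of electronic energy moves the barrier, counted from the reactant at its lowest located minimum, by 0.7 kcal/mol: the two values count as about the same.

Where does the free energy place the saddle point? The calculation gives a barrier of 31.2 kcal/mol above the reactant at its lowest located minimum, in free energy (harmonic, 1 atm) at ωB97M-V/def2-TZVP//B3LYP-D3(BJ)/def2-SVP in the gas phase. Alongside it, at B3LYP-D3(BJ)/def2-SVP in the gas phase, free energy (harmonic, 1 atm) in place of electronic energy raises the barrier, counted from the reactant at its lowest located minimum, by 3.6 kcal/mol.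

The free energy leaves one choice open, the treatment of the low modes. With the treatment after Grimme, the step has a barrier of 30.0 kcal/mol above the reactant at its lowest located minimum, in free energy (low modes after Grimme, 1 atm) at ωB97M-V/def2-TZVP//B3LYP-D3(BJ)/def2-SVP in the gas phase. The matching shift is this: at B3LYP-D3(BJ)/def2-SVP in the gas phase, free energy (low modes after Grimme, 1 atm) in place of electronic energy raises the barrier, counted from the reactant at its lowest located minimum, by 2.4 kcal/mol.

One more choice remains. The standard state of a free energy names the reference to which every species is referred, a fixed pressure for a gas or a fixed molar concentration for a dissolved species. What happens to the barrier when the reference is a concentration? The harmonic treatment has a barrier of 31.2 kcal/mol above the reactant at its lowest located minimum, in free energy (harmonic, 1 M) at ωB97M-V/def2-TZVP//B3LYP-D3(BJ)/def2-SVP in the gas phase. The treatment of the low modes has a barrier of 30.0 kcal/mol above the reactant at its lowest located minimum, in free energy (low modes after Grimme, 1 M) at ωB97M-V/def2-TZVP//B3LYP-D3(BJ)/def2-SVP in the gas phase.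

Where does the step lead once the two rings are closed? The step has a reaction energy of -35.9 kcal/mol between the minima at the two ends of the path, in electronic energy at ωB97M-V/def2-TZVP//B3LYP-D3(BJ)/def2-SVP in the gas phase. The path also has a reaction energy of -31.9 kcal/mol between the minima at the two ends of the path, in electronic energy at B3LYP-D3(BJ)/def2-SVP in the gas phase.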